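`COC/[CH:2]=[CH:4]/[C:3](C)=[N+:7]=[N-:8]`

Which bonds have to be made and broken at C2, C4 and N8 in `COC/[CH:2]=[CH:4]/[C:3](C)=[N+:7]=[N-:8]>>COC[C@H:2]1[CH:4]=[C:3](C)[N:7]=[N:8]1`?

As drawn, from left to right, this step is a 1,5-electrocyclisation of a vinyldiazo compound to a 3H-pyrazole.

C2-N8 is the one new bond, and it closes the ring. No link between two atoms is lost outright. C2-C4 drops to a single bond, and C4-C3 rises to a double bond. The carbon-nitrogen bond of the diazo group, double in the reactant, is single in the product.

What are the molecules on the two sides? The reactant, `COC/[CH:2]=[CH:4]/[C:3](C)=[N+:7]=[N-:8]`, is an open chain that ends in the diazo group, with a formal positive charge on N7 and a formal negative charge on N8. The product, `COC[C@H]1C=C(C)N=N1`, carries no formal charges and has a five-membered ring with two adjacent nitrogen atoms.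

What sits at the reacting atoms? C2 carries the methoxymethyl group, and C3 carries a methyl group. In the product C2 is a stereocentre, drawn as one enantiomer.

The class is one in which one molecule becomes another; everything here is at B3LYP-D3(BJ)/def2-SVP in the gas phase, the geometries and harmonic frequencies too; for both reaction energies the reactant side's energy is taken off the product side's: a difference between the reactant and the product, each at its lowest located minimum; for the free energies every species is an ideal gas at 1 atm and 298.15 K; the entropy term is minus the temperature times the change of entropy, product side less reactant side, a plus sign for entropy lost. This step's reaction energy is -8.5 kcal/mol in electronic energy and -6.2 kcal/mol in free energy: a correction of +2.3 kcal/mol. The entropy term, taken alone, is +1.8 kcal/mol: the number of molecules does not change, so translation stays and most of rotation too; what is left of the correction, +0.5 kcal/mol, is zero-point energy and thermal enthalpy. For the 17,607 computed steps of whatever class in which one molecule becomes another, the largest with 26 non-hydrogen atoms, the corrections have their median at +0.1 kcal/mol; -1.6 kcal/mol to +3.1 kcal/mol holds four in five; where no class is known, the rule by the count of molecules adds nothing to the electronic reaction energy; keep a margin of 3.0 kcal/mol. Taken by itself, this class has 99 counted steps with a median correction of +1.8 kcal/mol, and +1.0 kcal/mol to +2.4 kcal/mol holds four in five; the step told here stands inside that range. The class's own rule puts the reaction energy in free energy of a further step of the class at its electronic reaction energy plus 1.8 kcal/mol, margin 0.8 kcal/mol (how far that range reaches from its median: at least four in five of the counted steps stay within that margin); such a margin covers the correction alone and says nothing of how accurate either reaction energy is. Worked on this step, the rule by the count of molecules keeps -8.5 kcal/mol; the calculation has -6.2 kcal/mol; the two lie 2.3 kcal/mol apart, inside the count's margin of 3.0 kcal/mol. The class's rule, worked likewise: -8.5 kcal/mol plus 1.8 kcal/mol gives -6.7 kcal/mol, and that lies 0.5 kcal/mol from the computed -6.2 kcal/mol, inside the class's margin of 0.8 kcal/mol; the nearer estimate is the class's. With the geometries unchanged, a better level, ωB97M-V/def2-TZVP, gives this step an electronic reaction energy of -16.5 kcal/mol.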